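`COC(=O)[C:5](CO)=[CH2:10].C[C:8](=[O:7])[O:1][OH:4]>>COC(=O)[C@:5]1(CO)[CH2:10][O:4]1.C[C:8]([OH:7])=[O:1]`

`COC(=O)[C:5](CO)=[CH2:10].FC(F)(F)[C:8](=[O:7])[O:1][OH:4]>>COC(=O)[C@:5]1(CO)[CH2:10][O:4]1.FC(F)(F)[C:8]([OH:7])=[O:1]`

As drawn, from left to right, either reaction is an epoxidation of an alkene by a peracid (the Prilezhaev reaction).

The alkene is the same in the methyl member and in the trifluoromethyl member, and so is what happens to it. It is a plain building block: a terminal methylene, C10, double-bonded to C5, with C5 carrying a hydroxymethyl group and a methyl ester. The oxidant is a peracid, peracetic acid in the methyl member and trifluoroperacetic acid in the trifluoromethyl member. Each has a carbonyl carbon C8, a carbonyl oxygen O7 and a peroxide chain running from C8 through O1 to O4, which ends in H4.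

O4 is the oxygen handed over to the alkene. C10-O4 forms, C5-O4 forms and O4-O1 breaks. O4-H4 breaks and H4-O7 forms, so the hydrogen ends up on the old carbonyl oxygen. C10-C5 drops to a single bond, C8-O7 drops to a single bond, and O1-C8 rises to a double bond.

The one change between the members is the group on C8: methyl in one, trifluoromethyl in the other. C8 keeps the same three neighbours throughout. O1, next to C8, loses O4, and O7, next to C8, takes up H4.

The alkene becomes an epoxide, the same one in both members. An epoxide is a three-membered ring of two carbons and one oxygen. The peracid leaves as acetic acid in the methyl member and as trifluoroacetic acid in the trifluoromethyl member.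

Which barrier is the lower is said only for gaps over 1.0 kcal/mol; the level and the medium stay the same throughout: B3LYP-D3(BJ)/def2-SVP, in the gas phase; both kinds of energy are asked on one set of geometries, optimised at B3LYP-D3(BJ)/def2-SVP, with the harmonic frequencies from there; for either member a barrier is the height above the separated molecules; a zero-point-corrected energy holds the electronic energy and the zero-point energy of the harmonic vibrations.

In electronic energy the calculation gives 9.3 kcal/mol for the methyl member and 5.8 kcal/mol for the trifluoromethyl member, a gap of 3.5 kcal/mol with the trifluoromethyl member as the lower.

In the zero-point-corrected energy one finds a barrier of 9.2 kcal/mol for the methyl member and of 5.4 kcal/mol for the trifluoromethyl member; between the two lies a gap of 3.8 kcal/mol, the trifluoromethyl member being the lower.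

Going from electronic energy to the zero-point-corrected energy, the barrier of the methyl member moves by -0.1 kcal/mol, that of the trifluoromethyl member by -0.4 kcal/mol; the gap, the trifluoromethyl member's barrier less the methyl member's, goes from -3.5 kcal/mol to -3.8 kcal/mol: a move of 0.3 kcal/mol.

Among 551 counted pairs that 404 reactions of the class form, the same change of the kind of energy moves a barrier by 0.2 kcal/mol in the median and a pair's gap by 0.1 kcal/mol, sizes without sign; eight of ten gaps move by 0.3 kcal/mol or less; among the 390 pairs with a called gap in electronic energy the order is the same in the zero-point-corrected energy for 380, the other way round for none and too close to call for 10; this pair is one of those counted.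

Where a further pair of the class comes in, the gap in the zero-point-corrected energy is estimated as the gap in electronic energy, plus or minus 0.3 kcal/mol in eight cases of ten; the barriers themselves move at least twice as far: 0.2 kcal/mol in the median against 0.1 kcal/mol; the 0.3 kcal/mol comes from the spread of the gaps' moves and holds nothing of the error of the harmonic treatment.

For this pair the gap's move is 0.3 kcal/mol: within the 0.3 kcal/mol of eight in ten; the pair's order holds: the trifluoromethyl member has the lower barrier in electronic energy and in the zero-point-corrected energy.

How often such an estimate holds was counted on some computed cases of the class; for further cases it may hold less often.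

Outside that comparison, on the same geometries, ωB97M-V/def2-TZVP gives electronic barriers of 23.0 kcal/mol for the methyl member and 18.6 kcal/mol for the trifluoromethyl member, though it may overshoot there.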